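Question: for the fragmentation `C[CH2:5][CH2:4][C:6](=O)ON>>C[CH:5]=[CH2:4].NO[CH:6]=O`, which bonds change, in what sequence, where along the path does the transition state lie, and how high is the barrier?

Start with the drawn reactant `C[CH2:5][CH2:4][C:6](=O)ON`. C6 is the carbonyl carbon of an ester group whose single-bonded oxygen carries an amino group. C4 is the methylene carbon next to C6. C5 is the methylene carbon beyond C4; it carries a methyl group and the hydrogen H5. The products are `[CH2:4]=[CH:5]C` and `NO[CH:6]=O`. To get there, C5-H5 breaks, C4-C6 breaks and C6-H5 forms, while C4-C5 rises to a double bond. H5 travels from C5 to C6 across the single atom C4, so the reacting atoms C5, C4, C6 and H5 close a ring of four atoms at the transition state.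

What would one expect from the structures alone? The forecaster reasoned that a hydrogen transfer through so small a ring, joined to the cleavage of a carbon-carbon bond, should overlap poorly and should therefore cost a great deal of energy. It reasoned further that the bonds traded should roughly balance, so that the overall energy change should give the barrier no help. The forecaster pictured the carbonyl carbon as drawing the hydrogen toward itself once the carbon-carbon bond had stretched, so C4-C6 was expected to change before C5-H5. The forecaster thought that all of this would happen in one passage over one transition state. Since the forecaster judged the reaction to be nearly balanced in energy, the transition state was expected to be central.

Now follow the path from the reactant end. Two conventions are needed. For the energies, unless something else is named, an energy here is an electronic energy at B3LYP-D3(BJ)/def2-SVP in the gas phase, and a barrier is counted from the minimum at the reactant end of the path. For the bonds, by bond order is meant the Wiberg bond order in the IAO basis, by charge the IAO charge.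

The place to look at the outset is the hydrogen H5 between its two carbon partners, with the carbon-carbon bond beside it for reference: 22% into the stretch of the path in which the bonds change, the electronic energy at B3LYP-D3(BJ)/def2-SVP in the gas phase stands at 76.0 kcal/mol above the minimum at the reactant end of the path; C6-H5 is 1.46 Å long (bond order 0.29), C5-H5 is 1.45 Å long (0.61), C4-C6 is 1.58 Å long (0.90).

Next, where is the top of the path? In the calculation, the transition state comes at 42% of the stretch of the path in which the bonds change. At that top the path shows a barrier in electronic energy above the minimum at the reactant end of the path at B3LYP-D3(BJ)/def2-SVP in the gas phase that comes to 96.5 kcal/mol. A single-point energy on the same geometry yields a barrier in electronic energy above the minimum at the reactant end of the path at ωB97M-V/def2-TZVP//B3LYP-D3(BJ)/def2-SVP in the gas phase that comes to 97.2 kcal/mol. On the height, the blind forecast of 72.0 kcal/mol for the barrier in electronic energy above the minimum at the reactant end of the path at B3LYP-D3(BJ)/def2-SVP in the gas phase came out 24.5 kcal/mol too low.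

Beyond the top the thing to watch is the bond between C4 and C6, and what remains between C5 and H5: 76% into the stretch of the path in which the bonds change, the electronic energy at B3LYP-D3(BJ)/def2-SVP in the gas phase stands at 77.3 kcal/mol above the minimum at the reactant end of the path; C6-H5 is 1.12 Å long (bond order 0.87), C5-H5 is 2.15 Å long (0.00), C4-C6 is 1.97 Å long (0.29).

Do the bonds change one after the other? The midpoints of the two breaking bonds answer this: C5-H5 reaches half of its change at 28% of the stretch of the path in which the bonds change, and C4-C6 reaches half of its change at 56% of that stretch. For the forming bond, along the path C4-C6 lags behind C6-H5. Concerning the sequence, the blind forecast that C4-C6 would change before C5-H5 along the path does not hold: along the path C5-H5 changes before C4-C6.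

How many stages does the path have? The forecast that the path would run in one stage holds: the path runs in one stage.

As to the position of the transition state, the forecast that the transition state would be central does not hold: judged by how far the bond changes have come, the transition state is late.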